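Start with what you can read off the two partners as drawn, `CCOc1cc[n:6]cc1` and `[CH3:4][Br:3]`. The first is a six-membered ring with an ethoxy group on one carbon. N6 is the ring nitrogen, it carries no group, and the ethoxy group stands on the ring carbon opposite it. In the second partner, C4 is a methyl carbon with three hydrogens and Br3 as its only neighbours. Now read the whole step from left to right: `CCOc1cc[n:6]cc1.[CH3:4][Br:3]>>CCOc1cc[n+:6]([CH3:4])cc1.[Br-:3]`. On the right, N6 bears a formal positive charge and the methyl group, and Br3 stands alone as bromide. So N6-C4 forms and C4-Br3 breaks, and those are the only two bonds you have to watch. The step drawn here, read from left to right, is a Menshutkin-type alkylation of an azine at nitrogen by an alkyl halide.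

What should you expect from the drawing alone? The forecaster reasoned that the ethoxy oxygen would push electron density toward N6 and make it a stronger nucleophile. The forecaster thought a polar continuum would also ease the charge separation as bromide left, and it guessed a barrier from those two points. The forecaster argued that separating charge would be costly with a neutral nucleophile, so the transition state should come late. The forecaster expected the bond to bromine to give way before the lone pair of N6 committed, so C4-Br3 would change before N6-C4. The forecaster concluded that one transition state with no intermediate would make a path in a single stage.

Now walk the path with the calculation. The level is B3LYP-D3(BJ)/ma-def2-SVP (with p functions on hydrogen) in a conductor-like polarizable continuum model of acetonitrile and the energies are given in electronic energy, unless something else is named; a barrier is counted from the complex of the two partners; the geometries were optimised in that medium too. For the bonds, the charges are IAO charges and the bond orders are of Wiberg's kind, in the IAO basis. Keep your eye on the distances from C4 to its two neighbours, N6 and Br3: at 4% of the stretch of the path in which the bonds change the electronic energy at B3LYP-D3(BJ)/ma-def2-SVP (with p functions on hydrogen) in a conductor-like polarizable continuum model of acetonitrile is 3.9 kcal/mol above the complex of the two partners, with N6-C4 at 2.57 Å (bond order 0.05), C4-Br3 at 1.99 Å (0.93).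

Where on this stretch does the transition state lie? The transition state comes at 42% of the stretch of the path in which the bonds change. The blind forecast that the transition state would be late does not hold: the two forming and breaking bonds have made 37% of their change in bond order at the transition state, on average: by that measure (under 40% early, over 60% late) it is early; where it lies on the way, in per cent of the stretch, is another measure.

Do the two bonds move as one, or in turn? N6-C4 reaches half of its change at 56% of the stretch of the path in which the bonds change, and C4-Br3 reaches half of its change at 48% of that stretch. The blind forecast that C4-Br3 would change before N6-C4 along the path has the numbers leaning in its favour: they put C4-Br3 ahead, though not by enough on every measure for a firm call.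

Now return to C4 and its two neighbours, N6 and Br3: at 50% of the stretch of the path in which the bonds change the electronic energy at B3LYP-D3(BJ)/ma-def2-SVP (with p functions on hydrogen) in a conductor-like polarizable continuum model of acetonitrile is 9.9 kcal/mol above the complex of the two partners, with N6-C4 at 2.10 Å (bond order 0.40), C4-Br3 at 2.44 Å (0.47). The point at 50% of that stretch is not the path's end: its energy stands 37.3 kcal/mol above the minimum at the product end of the path. The calculation finds a reaction energy of -27.4 kcal/mol in electronic energy between the minima at the two ends of the path at B3LYP-D3(BJ)/ma-def2-SVP (with p functions on hydrogen) in a conductor-like polarizable continuum model of acetonitrile.

How high is the barrier? The calculation gives a 15.6 kcal/mol barrier in electronic energy above the complex of the two partners at ωB97M-V/def2-TZVP//B3LYP-D3(BJ)/ma-def2-SVP (with p functions on hydrogen) in a conductor-like polarizable continuum model of acetonitrile. Along the path itself you have a 10.5 kcal/mol barrier in electronic energy above the complex of the two partners at B3LYP-D3(BJ)/ma-def2-SVP (with p functions on hydrogen) in a conductor-like polarizable continuum model of acetonitrile. The blind forecast of 20.0 kcal/mol for the barrier in electronic energy above the complex of the two partners at B3LYP-D3(BJ)/ma-def2-SVP (with p functions on hydrogen) in a conductor-like polarizable continuum model of acetonitrile lies 9.5 kcal/mol over the calculated value.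

And the shape of the path as a whole? The blind forecast that the path would run in one stage holds: the path has a single stage.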